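The ring in which the bonds change is built from the five labelled atoms of this scheme: `[CH:6]#[N+:3][NH-:4].COC(=O)[CH:8]=[C:9](C)C>>COC(=O)[C@@H:8]1[NH:4][N:3]=[CH:6][C:9]1(C)C`. The step drawn here, read from left to right, is a 1,3-dipolar cycloaddition of a nitrile imine to an alkene. Take the molecules one at a time, the way you read any scheme. The nitrile imine `[CH:6]#[N+:3][NH-:4]` is a chain of three heavy atoms, C6, N3 and N4. C6 carries one hydrogen and is triple-bonded to N3, which bears the formal positive charge. N4 carries one hydrogen and the formal negative charge. Each end of the chain holds a hydrogen and no other group. The alkene `COC(=O)[CH:8]=[C:9](C)C` has its double bond between C8 and C9. C8 carries one hydrogen and the ester group, a methyl ester joined through its carbonyl carbon. C9 carries two methyl groups and no hydrogen.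

Now the bonds, reading across the arrow. Two bonds form. C6-C9 is the new bond between the hydrogen-bearing carbon of the chain and the carbon with the two methyl groups. N4-C8 is the new bond between the terminal nitrogen and the carbon with the ester group. C6-N3 drops to a double bond, and C9-C8 drops to a single bond. N3 and N4 are joined by a single line on both sides of the drawing. Every atom of both molecules stays in the product.

The product `COC(=O)[C@@H:8]1[NH:4][N:3]=[CH:6][C:9]1(C)C` is a five-membered ring with two nitrogens side by side, running C6, N3, N4, C8, C9 and back to C6. C6 keeps its hydrogen and has its double bond to N3. N4 keeps its hydrogen, and the formal charges of the chain are gone. C8 stands between N4 and C9, holds the ester group and its hydrogen, and is drawn as a stereocentre with one configuration. C9 holds both methyl groups and has four carbon neighbours. At the saddle point the reacting atoms form a ring of five atoms, and the ester's carbonyl group is s-cis to the reacting C8-C9 double bond.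

At B3LYP-D3(BJ)/def2-SVP in the gas phase: electronic energies, counted from the complex of the two partners; a bond's progress is the share made of its change in Wiberg bond order between the path's two ends. This step's barrier is 13.4 kcal/mol and its reaction energy -48.5 kcal/mol. The saddle point has C6-C9 at 2.19 Å (bond order 0.31) and N4-C8 at 2.52 Å (bond order 0.19). 25%: so far, on the mean, the two forming bonds have come at the saddle point; over 273 steps of the class, computed alike, the median is 23%, and the middle eight tenths run from 19% to 26%: this step lies at the upper edge of that span, within a point of its end. Cut in two at their median reaction energy, -56.0 kcal/mol, these steps part so: the more downhill half has its saddle points at a median of 22%, the other half at 25%: in this class the bonds have come less far at the saddle points of the more downhill steps; this step is of the less downhill half. Three classes, computed alike and ordered by their median reaction energies, each with that median and, behind it, the median of how far the bonds have come at its saddle points: this step's class, 273 steps: -56.0 kcal/mol, 23%; a ring closure of an alpha-diazoimine to a 1,2,3-triazole, 54 steps: -22.4 kcal/mol, 20%; a four-electron ring opening of a 1-azetine, 284 steps: -6.2 kcal/mol, 46%. A next step of this step's class has 4 points to allow for around the class's median: eight of ten or more of its steps keep within that; less far the more downhill that next step is. This step's reaction energy is better taken from ωB97M-V/def2-TZVP, which on the same geometries gives -58.0 kcal/mol. At ωB97M-V/def2-TZVP the median reaction energy for this step's class would be about -63 kcal/mol in place of -56.0 kcal/mol.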